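How do I read this step from its structures, and what can I say about its reaction energy?

Begin with the drawing, `CC(C)(C)[CH2:8][CH2:5][N+:7](C)(C)[O-:9]>>CC(C)(C)[CH:8]=[CH2:5].C[N:7](C)[OH:9]`, and with what sits at the reacting atoms: C8 carries a tert-butyl group and the hydrogen H8, C5 carries the nitrogen N7, and N7 carries two methyl groups and the oxygen O9.

As drawn, from left to right, this step is a Cope elimination.

The left side is a single molecule, `CC(C)(C)[CH2:8][CH2:5][N+:7](C)(C)[O-:9]`, an amine oxide. Its nitrogen N7 bears a formal positive charge, and its oxygen O9 bears a formal negative charge. The atoms C8, C5, N7 and O9 make up one chain, with H8 on C8 at one end and O9 at the other.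

The right side holds two separate molecules. The first is `C=CC(C)(C)C`, an alkene with a tert-butyl group on one carbon of its double bond. The second is `C[N:7](C)[OH:9]`, a hydroxylamine, in which N7 and O9 are both uncharged.

Now compare the two sides bond by bond. One new bond appears on the product side: H8-O9 forms, which gives the oxygen its hydrogen. Two bonds are gone: H8-C8 breaks, and C5-N7 breaks, which separates the nitrogen from the carbon chain. Between the two carbons that lose these partners, C8-C5 rises to a double bond.

Each reaction energy is the difference between the separate, relaxed molecules of the two sides: what the product side has, less what the reactant side has; in this class one molecule becomes two; energies, geometries and harmonic frequencies alike come from B3LYP-D3(BJ)/def2-SVP, gas phase; each species counts as an ideal gas at 1 atm, 298.15 K.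

For this step the calculation gives a reaction energy of 6.2 kcal/mol in electronic energy and of -10.0 kcal/mol in free energy: its correction is -16.2 kcal/mol.

-13.2 kcal/mol is the entropy term by itself: splitting one molecule into two trades vibration for translation and rotation; the rest of the correction, -3.0 kcal/mol, is zero-point energy and thermal enthalpy.

Leaving the class aside and counting all 8,144 computed steps in which one molecule becomes two, none larger than 24 non-hydrogen atoms, -15.1 kcal/mol is the median correction, and from -17.1 kcal/mol to -13.3 kcal/mol lie four in five; so a step of no known class is estimated by its electronic reaction energy less 15.1 kcal/mol, with 2.0 kcal/mol as the margin. The margin is too narrow for some kinds of splitting, though, which take off about 18 kcal/mol.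

In this class by itself 66 steps are counted: a median correction of -17.1 kcal/mol, with four in five from -18.4 kcal/mol to -16.2 kcal/mol; this step's own correction lies at the upper end of that range.

The reaction energy in free energy of a further step of this class is estimated by its electronic reaction energy less 17.1 kcal/mol, the margin being 1.3 kcal/mol, as far as that range reaches from the median; what the margin covers is the correction's spread, not the error of a reaction energy.

Here the rule by the count of molecules yields -8.9 kcal/mol and the calculation -10.0 kcal/mol: a gap of 1.1 kcal/mol, inside that rule's margin of 2.0 kcal/mol.

The class's rule, worked likewise: 6.2 kcal/mol less 17.1 kcal/mol gives -10.9 kcal/mol, 0.9 kcal/mol from the computed -10.0 kcal/mol, inside the class's margin of 1.3 kcal/mol; on this step the class's rule is the closer of the two.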